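Let us begin with the drawing on the board, `C[Si](C)(C)C/[CH:1]=[CH:8]\[O:3][CH2:4][CH:9]=[CH2:2]`. C1 carries one hydrogen and a trimethylsilylmethyl group, and it is double-bonded to C8. C8 carries one hydrogen and the ether oxygen O3, and the double bond is drawn with the silylmethyl group and O3 on the same side. On the other side of O3 sits C4, a methylene group joined to C9. C9 is double-bonded to C2, and C2 is a bare methylene end. The silicon stands one methylene group away from C1, and C2, the partner of C1, carries hydrogens alone.

What has to change? C1-C2 forms and O3-C4 breaks. C8-O3 rises to a double bond, C4-C9 rises to a double bond, C1-C8 drops to a single bond and C9-C2 drops to a single bond. We can write the whole change as `C[Si](C)(C)C/[CH:1]=[CH:8]\[O:3][CH2:4][CH:9]=[CH2:2]>>C[Si](C)(C)C[C@@H:1]([CH2:2][CH:9]=[CH2:4])[CH:8]=[O:3]`, which ends at `[CH2:4]=[CH:9][CH2:2][C@@H:1]([CH:8]=[O:3])C[Si](C)(C)C`. The atoms C1, C8, O3, C4, C9 and C2 form a ring of six atoms at the transition state. That ring comes in two shapes, and these give our two paths their names: chair and boat. Both paths make and break the same bonds.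

What should we expect from the structures alone? The forecaster reasoned that a chair would keep the two fragments staggered. A boat would eclipse the C8-O3 and C9-C4 portions and would bring C8 and C9 close together. The forecaster thought that the flexible silylmethyl group on C1 would leave that preference in place. The forecaster reasoned that a boat would put this group in a flagpole-like position near the allyl fragment and that the gap might grow slightly. The forecaster expected that the chair transition state would lie clearly below the boat one.

What follows is electronic energy at ωB97M-V/def2-TZVP on geometries from B3LYP-D3(BJ)/def2-SVP in the gas phase wherever nothing else is named, with each barrier counted from the reactant at its lowest located minimum. Concerning the two barriers, the blind forecast that the chair path would have the lower barrier holds: the barrier in electronic energy above the reactant at its lowest located minimum at ωB97M-V/def2-TZVP//B3LYP-D3(BJ)/def2-SVP in the gas phase on the boat path, 36.8 kcal/mol, is higher than that on the chair path, 31.7 kcal/mol. The blind forecast of 5.0 kcal/mol for the gap by which the chair path would lie below the other, both barriers taken in electronic energy above the reactant at its lowest located minimum at ωB97M-V/def2-TZVP//B3LYP-D3(BJ)/def2-SVP in the gas phase, came out 0.1 kcal/mol too small, which counts as a hit.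

On the board, the barrier in electronic energy above the reactant at its lowest located minimum at ωB97M-V/def2-TZVP//B3LYP-D3(BJ)/def2-SVP in the gas phase of the chair path lies 5.1 kcal/mol below that of the boat path. With that gap written down, the chair path is favoured over the boat path, of the paths computed. Beside these stands a second pair of barriers, and the barrier in electronic energy above the reactant at its lowest located minimum at B3LYP-D3(BJ)/def2-SVP in the gas phase on the chair path, 26.1 kcal/mol, is lower than that on the boat path, 29.8 kcal/mol. Both paths end at the same product, and the reaction energy in electronic energy between the separate, relaxed molecules of the two sides at ωB97M-V/def2-TZVP//B3LYP-D3(BJ)/def2-SVP in the gas phase on the boat path, -16.1 kcal/mol, and that on the chair path, -16.0 kcal/mol, are about the same.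

Now we follow each path to its saddle point, and we need our terms for that. By bond order is meant the Wiberg bond order in the IAO basis, by charge the IAO charge, at B3LYP-D3(BJ)/def2-SVP. The chair saddle point shows 2.43 Å for C1-C2 and 1.97 Å for O3-C4 at the chair transition state. Of the two bonds we are watching, O3-C4 is further along than C1-C2 at the chair transition state. The boat saddle point shows 2.53 Å for C1-C2 and 2.06 Å for O3-C4 at the boat transition state. Looking again at the same two bonds, at the boat transition state, C1-C2 is less advanced than O3-C4. Where does each saddle point stand between reactant and product? The transition state is central in both paths. Turning to the four atoms at the ends of the two bonds, the two paths are about the same in the charge on C1, the charge on O3, the charge on C4 and the charge on C2, all at the transition state.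

Now we take the ruler to both structures. For the forming bond, C1-C2 at the chair transition state, 2.43 Å, is shorter than that bond at the boat transition state, 2.53 Å. For the breaking bond, O3-C4 at the chair transition state, 1.97 Å, is shorter than that bond at the boat transition state, 2.06 Å.

Does the O3-C4 distance at the transition state go along with the barrier here?

In this pair the lower barrier in electronic energy above the reactant at its lowest located minimum at ωB97M-V/def2-TZVP//B3LYP-D3(BJ)/def2-SVP in the gas phase goes with the shorter O3-C4 distance at the transition state.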